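`[CH2:4]=[N+:1]=[N-:8].c1ccc([C:3](c2ccccc2)=[S:5])cc1`

Question: what does "the barrier" of this step mean, given that one saddle point can be quoted as several numbers?

The ring of five atoms in which the bonds change is made up of C4, N1, N8, C3 and S5, and it comes from the reaction as drawn: `[CH2:4]=[N+:1]=[N-:8].c1ccc([C:3](c2ccccc2)=[S:5])cc1>>c1ccc([C:3]2(c3ccccc3)[N:8]=[N:1][CH2:4][S:5]2)cc1`. One partner brings the chain C4, N1 and N8, with a methylene end at C4 and formal charges on N1 and N8. The other brings C3 and S5, and C3 bears two phenyl groups. Two new bonds close the ring: C4-S5 joins the methylene carbon to sulfur, and N8-C3 joins the terminal nitrogen to the carbon with the phenyl groups. C4-N1 drops to a single bond, and S5-C3 drops to a single bond. As drawn, from left to right, this step is a 1,3-dipolar cycloaddition of a diazo compound to a thiocarbonyl group. The other way round in which these two partners could join is not computed here, so this calculation says nothing on which way round is preferred.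

Two questions stand open. From which starting point is the climb to the saddle point counted, and how far apart do the possible starting points lie? What does each level of theory give for the same structures?

Throughout, energies are given in electronic energy at ωB97M-V/def2-TZVP//B3LYP-D3(BJ)/def2-SVP in the gas phase, unless something else is named, and a barrier is counted from the separated molecules. The calculation gives the saddle point a 5.7 kcal/mol barrier in electronic energy above the separated molecules at ωB97M-V/def2-TZVP//B3LYP-D3(BJ)/def2-SVP in the gas phase. Beside it, the same saddle point has a 10.8 kcal/mol barrier in electronic energy above the complex of the two partners at ωB97M-V/def2-TZVP//B3LYP-D3(BJ)/def2-SVP in the gas phase. The two zeros can be set side by side at the level of the geometry as well. Counted from the complex of the two partners the barrier in electronic energy at B3LYP-D3(BJ)/def2-SVP in the gas phase is 7.2 kcal/mol higher than counted from the separated molecules. The depth of the complex is no sharp number here: in a double-zeta basis close partners borrow each other's basis functions, and that lowers both the complex and the transition state by a few kcal/mol against the separated molecules.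

Now the level of theory. Keeping the structures of the saddle point and of the minima on both sides as B3LYP-D3(BJ)/def2-SVP gave them, the barrier in electronic energy above the separated molecules in the gas phase is 2.9 kcal/mol at B3LYP-D3(BJ)/def2-SVP, 6.9 kcal/mol at ωB97X-D/6-311+G(d,p), 8.4 kcal/mol at ωB97X-D/def2-TZVP and 5.7 kcal/mol at ωB97M-V/def2-TZVP. Two of these entries can also be read as shifts against the level of the geometry. Here, going from B3LYP-D3(BJ)/def2-SVP to ωB97X-D/6-311+G(d,p)//B3LYP-D3(BJ)/def2-SVP, in electronic energy in the gas phase, raises the barrier, counted from the separated molecules, by 4.0 kcal/mol. In the same way, going from B3LYP-D3(BJ)/def2-SVP to ωB97X-D/def2-TZVP//B3LYP-D3(BJ)/def2-SVP, in electronic energy in the gas phase, raises the barrier, counted from the separated molecules, by 5.5 kcal/mol.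

Where does the step lead? The path ends at the ring `c1ccc(C2(c3ccccc3)N=NCS2)cc1`. The step has a -25.2 kcal/mol reaction energy in electronic energy between the minima at the two ends of the path at ωB97M-V/def2-TZVP//B3LYP-D3(BJ)/def2-SVP in the gas phase. The same step shows a -15.6 kcal/mol reaction energy in electronic energy between the minima at the two ends of the path at B3LYP-D3(BJ)/def2-SVP in the gas phase.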